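In `C[N:7]1[C:6](=[O:1])[C:9](=O)[C:4](Cl)=[C:3]1c1ccc(Cl)cc1>>C/[N:7]=[C:3](\c1ccc(Cl)cc1)[C:4](Cl)=[C:9]=O.[C-:6]#[O+:1]` two bonds break, N7-C6 and C6-C9, and no bond forms between atoms that were apart. Both of them end at C6, which departs with O1 as a molecule of carbon monoxide. The starting material is a neutral five-membered ring of one nitrogen and four carbons, a cyclic amide with a second carbonyl group next to the amide carbonyl. In it, C6 carries O1 as its carbonyl oxygen and stands between N7 and C9, and C9 carries the other carbonyl oxygen. N7 bears a methyl group and is joined to C3 as well as to C6. C3 bears a phenyl ring with a chlorine atom para to the point of attachment, and a double bond joins it to C4, which bears a chlorine atom of its own and is bonded to C9. With C6 gone, the ring is open and the remaining atoms form a chain. N7-C3 rises to a double bond, C4-C3 drops to a single bond, and C9-C4 rises to a double bond, while C6-O1 rises to a triple bond in the carbon monoxide. N7 is now an imine nitrogen, and C9 is the central carbon of a ketene.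

The numbers of 37 reactions of our own computing, each, as drawn, a loss of carbon monoxide from a pyrrole-2,3-dione to an imidoylketene, stand together on a card (a summary in numbers, counted over reactions of one class) of this reaction's class; without exception they start from a 1-methylpyrrole-2,3-dione with an aryl or hetaryl group at position 5 and hydrogen, a methyl group or chlorine at position 4. A barrier counts from the minimum at the reactant end of the path; all energies are electronic, at ωB97M-V/def2-TZVP//B3LYP-D3(BJ)/def2-SVP in the gas phase. The card's barriers: median 47.3 kcal/mol; eight in ten from 43.7 kcal/mol to 47.9 kcal/mol. The card checks itself: one member is left out and estimated by the median of the rest, and so each in turn; the mean miss is 0.9 kcal/mol, and for 86% of the members the estimate comes within two kcal/mol. The estimate for this reaction is 47.3 kcal/mol: the median of the members beside it. Computed, this reaction's barrier comes to 47.5 kcal/mol. Against the card's middle eight tenths this barrier lies inside the span. Estimate and calculation lie 0.2 kcal/mol apart, the estimate too low; on the mean the card errs by 0.9 kcal/mol, so this miss is the smaller. At the saddle point, in eight of ten of the card's reactions N7-C6 measures between 2.08 Å and 2.16 Å; the card's estimate is 2.11 Å, the calculated length 2.16 Å; in eight of ten of the card's reactions C6-C9 measures between 2.27 Å and 2.31 Å; the card's estimate is 2.29 Å, the calculated length 2.31 Å.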